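`NC(=O)[CH:8]=[CH2:10].N#Cc1ccc([C:4](=[O:7])[O:6][OH:2])cc1>>NC(=O)[C@H:8]1[CH2:10][O:2]1.N#Cc1ccc([C:4]([OH:7])=[O:6])cc1`

`[CH2:10]=[CH2:8].N#Cc1ccc([C:4](=[O:7])[O:6][OH:2])cc1>>[CH2:10]1[CH2:8][O:2]1.N#Cc1ccc([C:4]([OH:7])=[O:6])cc1`

One class holds both reactions shown: taken from left to right as drawn, either one is an epoxidation of an alkene by a peracid (the Prilezhaev reaction).

One group is all that changes between the two: the carbamoyl member has a carbamoyl group on C8 where the hydrogen member has a hydrogen. On the left-hand side of each reaction stand an alkene, with its double bond between C8 and C10, and the same peracid, a benzene ring with a cyano group at one end and the peroxy acid group at the other. On the right-hand side stand an epoxide and a carboxylic acid with that same cyano-bearing ring. The epoxide is a three-membered ring of two carbons and one oxygen. The bond changes are the same in both members. O2 belongs to the peracid on the left-hand side and to the ring on the right-hand side: C10-O2 and C8-O2 are new bonds, and O2-O6 and O2-H2 are gone. The former H2 is bonded to O7 on the right-hand side, through the new bond H2-O7. C10-C8 drops to a single bond. At C4, C4-O7 drops to a single bond and O6-C4 rises to a double bond. The carbamoyl group stands on C8 on both sides, directly on an atom whose bonds change. On the left-hand side the group and the peracid atoms O2, O6, O7 and C4 belong to separate molecules. On the right-hand side O2 is bonded to C8, the atom that bears the group, while O6, O7 and C4 belong to the other molecule.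

Right-hand side less left-hand side, taken between the separate, relaxed molecules of the two sides: that is either member's reaction energy; reaction energies are ranked with their signs, the more negative being the lower, and not ranked at 1.0 kcal/mol or less apart; what is compared throughout is the electronic reaction energy at B3LYP-D3(BJ)/def2-SVP; in the solvent model no structure is relaxed again: reactants and products stand as optimised in the gas phase. The reaction energies in the gas phase are -49.6 kcal/mol (the carbamoyl member) and -47.7 kcal/mol (the hydrogen member); the two differ by 1.9 kcal/mol, with the carbamoyl member the lower. The carbamoyl member's reaction energy in a conductor-like polarizable continuum model of acetonitrile amounts to -50.5 kcal/mol, the hydrogen member's to -50.7 kcal/mol: a difference of 0.2 kcal/mol, too close to call. The difference, the hydrogen member's reaction energy less the carbamoyl member's, is what a formal exchange would cost or give: the hydrogen member's reaction forwards together with the carbamoyl member's backwards. From the gas phase to the conductor-like model of acetonitrile, -0.9 kcal/mol is the shift of the carbamoyl member's reaction energy and -3.0 kcal/mol that of the hydrogen member's: the difference goes from +1.9 kcal/mol to -0.2 kcal/mol, a change of 2.1 kcal/mol. For this class the count runs over 570 pairs, which draw on 412 reactions: signs aside, the median is 2.7 kcal/mol for a reaction energy's shift and 0.3 kcal/mol for a difference's change, and 0.8 kcal/mol bounds the change in eight pairs out of ten; a lower member can be named in the gas phase in 314 pairs: in the conductor-like model of acetonitrile the same member is lower in 288, the other in none, and the call is too close in 26; this pair is part of that count. If the pair is a new one of this class, take the difference as it stands in the gas phase and use that value in the conductor-like model of acetonitrile: eight pairs out of ten stay within 0.8 kcal/mol; of the 314 ranked pairs the ranking survives in 288; the 0.3 kcal/mol of a difference compares with 2.7 kcal/mol for a reaction energy on its own: at least double; whether the continuum model is right in itself, these counts do not say. This pair's own difference changes by 2.1 kcal/mol between the two settings, outside the rule's 0.8 kcal/mol; and a ranking is possible in the gas phase (the carbamoyl member lower) but not in the conductor-like model of acetonitrile.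

How often such an estimate holds was counted on some computed cases of the class; for further cases it may hold less often.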